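`CC(=O)[N-:6]/[N+:5](C)=[N:2]/C.FC(F)[C:7]#[CH:1]>>CC(=O)[N:6]1[N:5](C)[N:2](C)[CH:1]=[C:7]1C(F)F`

`CC(=O)[N-:6]/[N+:5](C)=[N:2]/C.C[C:7]#[CH:1]>>CC(=O)[N:6]1[N:5](C)[N:2](C)[CH:1]=[C:7]1C`

The two reactions drawn here belong to one class: read from left to right, each is a 1,3-dipolar cycloaddition of an azimine to an alkyne.

The single change between the two structures is the group on C7: difluoromethyl in the difluoromethyl member, methyl in the methyl member. Everything else in the drawing is shared. Each member starts from the same azimine, a chain of three nitrogens: N6 carries an acetyl group and the formal negative charge, N5 in the middle carries a methyl group and the formal positive charge, and N2 carries a methyl group and is joined to N5 by a double bond. The partner in each member is a terminal alkyne, with C1 as the end carbon bearing hydrogen and C7 as the inner carbon bearing the varied group. Two bonds form in each reaction: N2-C1 and N6-C7. No bond is drawn as breaking. N2-N5, double in the azimine, is drawn single in the product, and C1-C7, triple in the alkyne, is drawn double there. The varied group sits directly on C7, an atom that gains a bond, the one to N6. Each product is a five-membered ring of N6, N5, N2, C1 and C7, with the acetyl group on N6, methyl groups on N5 and N2, and the varied group still on C7.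

Both members' barriers are counted from the separated molecules; the numbers compared are electronic energies at B3LYP-D3(BJ)/def2-SVP; a gap is called only where it is larger than 1.0 kcal/mol; no structure is optimised anew in the solvent model: the geometries are the gas-phase ones.

In the gas phase one finds a barrier of 4.6 kcal/mol for the difluoromethyl member and of 5.6 kcal/mol for the methyl member; the gap, 1.0 kcal/mol, is too close to call.

In a conductor-like polarizable continuum model of toluene, the difluoromethyl member has a barrier of 6.8 kcal/mol and the methyl member one of 8.0 kcal/mol; the difluoromethyl member's is the lower by 1.2 kcal/mol.

Set against the gas phase, the conductor-like model of toluene moves the difluoromethyl member's barrier by +2.2 kcal/mol and the methyl member's by +2.4 kcal/mol; the methyl member's barrier less the difluoromethyl member's makes a gap of +1.0 kcal/mol before the change and of +1.2 kcal/mol after, a move of 0.2 kcal/mol.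

For the 532 pairs counted in this class, which 359 reactions make up, a gap moves by 0.6 kcal/mol in the median where a barrier moves by 2.0 kcal/mol (sizes alone), and by 1.2 kcal/mol or less in eight pairs of ten; 355 of the pairs have a gap that is called in the gas phase: in the conductor-like model of toluene the order is kept in 325 of these, turned round in 2 and too close to call in 28; the count holds this pair too.

For a further pair of this class, the gap in the conductor-like model of toluene is estimated as the gap in the gas phase, plus or minus 1.2 kcal/mol in eight cases of ten; a barrier by itself moves by 2.0 kcal/mol in the median, at least twice as far as a gap (0.6 kcal/mol); the 1.2 kcal/mol comes from the spread of the gaps' moves and holds nothing of the error of the continuum model.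

For this pair the gap's move is 0.2 kcal/mol: within the 1.2 kcal/mol of eight in ten; in the gas phase the two are too close to call; in the conductor-like model of toluene the difluoromethyl member has the lower barrier.

How often such an estimate holds was counted on some computed cases of the class; for further cases it may hold less often.

On the same geometries the more reliable ωB97M-V/def2-TZVP gives gas-phase barriers of 12.2 kcal/mol for the difluoromethyl member and 11.9 kcal/mol for the methyl member. In toluene, by the same solvent shifts as above, they become 14.4 kcal/mol for the difluoromethyl member and 14.3 kcal/mol for the methyl member, so there the two barriers are too close to rank.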